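Question: what happens, bond by bond, along the path of the step `COC(=O)[N:4]=[N+:2]=[N-:8].CS(=O)(=O)[C:7](C)=[CH2:1]>>COC(=O)[N:4]1[N:2]=[N:8][C@@:7](C)(S(C)(=O)=O)[CH2:1]1`?

Answer: two bonds have to be made, N4-C1 and N8-C7. N4-C1 forms between the azide nitrogen that carries the ester group and the methylene end of the alkene. N8-C7 forms between the nitrogen at the open end of the azide chain and the alkene carbon that carries the methyl group and the methylsulfonyl group. No atom leaves either molecule: every atom of the two stands in the product. What gives way in the drawing is a pair of double bonds. C1-C7 drops to a single bond, and N4-N2 drops to a single bond. N2 stands in the middle of the azide chain and carries the formal positive charge, while N8 carries the formal negative charge. N4 and N8 are thus the two ends of the azide chain, and C1 and C7 are the two ends of the alkene. In the product `COC(=O)[N:4]1[CH2:1][C@:7](C)(S(C)(=O)=O)[N:8]=[N:2]1`, the atoms N4, N2, N8, C7 and C1 make a ring of five atoms, with the ester group on N4 and both substituents on C7.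

As drawn, from left to right, this step is a 1,3-dipolar cycloaddition of an azide to an alkene.

For all that comes now, read every energy as electronic energy at B3LYP-D3(BJ)/def2-SVP in the gas phase unless the sentence names something else, and every barrier as measured from the complex of the two partners. Here bond orders are Wiberg bond orders in the IAO basis. The atoms to watch along the path are N4 facing C1 and N8 facing C7. 1% of the way along the stretch of the path in which the bonds change the electronic energy at B3LYP-D3(BJ)/def2-SVP in the gas phase lies 16.8 kcal/mol above the complex of the two partners; N4-C1 measures 2.48 Å (bond order 0.06), N8-C7 measures 2.76 Å (0.04).

Where does the transition state lie? The transition state is reached at 43% of the stretch of the path in which the bonds change. The climb to it comes out as a 24.3 kcal/mol barrier above the complex of the two partners, in electronic energy at B3LYP-D3(BJ)/def2-SVP in the gas phase. Beside it stands a 27.6 kcal/mol barrier above the complex of the two partners, in electronic energy at ωB97M-V/def2-TZVP//B3LYP-D3(BJ)/def2-SVP in the gas phase.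

How far have the two new bonds come at the transition state? Early or late is judged here by the bond orders: on average the two forming bonds have come 32% of their way at the transition state (early under 40%, late over 60%), which makes it early; the place on the way, in per cent of the stretch, is a second measure. Which of N4-C1 and N8-C7 has come further there? N4-C1 and N8-C7 are about equally far along at the transition state.

Do the two bonds change together or one after the other? Along the path N4-C1 and N8-C7 change together. Along the path the bonds change in one stage. And where does each new bond pass the midpoint of its change? N4-C1 reaches half of its change at 56% of the stretch of the path in which the bonds change, and N8-C7 reaches half of its change at 58% of that stretch.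

Now N4 and C1, and N8 and C7, once more. 99% of the way along the stretch of the path in which the bonds change the electronic energy at B3LYP-D3(BJ)/def2-SVP in the gas phase lies 9.6 kcal/mol below the complex of the two partners; N4-C1 measures 1.56 Å (bond order 0.91), N8-C7 measures 1.59 Å (0.92).

Next, at 99% of that stretch the path is not yet at its end: the energy there lies 10.1 kcal/mol above the minimum at the product end of the path. The step has a reaction energy between the minima at the two ends of the path, in electronic energy at B3LYP-D3(BJ)/def2-SVP in the gas phase that comes to -19.7 kcal/mol.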